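`C[C:8](=[O:1])[C@H:3](C1CCC1)[SiH:5](C)C`

Si5-O1 has to be made and Si5-C3 has to be broken, and the whole step is drawn as `C[C:8](=[O:1])[C@H:3](C1CCC1)[SiH:5](C)C>>C/[C:8]([O:1][SiH:5](C)C)=[CH:3]\C1CCC1`. As drawn, from left to right, this step is a 1,3-shift of a silyl group from carbon to oxygen. Trust nothing here that the drawing cannot show, and begin with the left side. Si5 carries a hydrogen and two methyl groups, and its fourth bond goes to C3. C3 carries a hydrogen and the cyclobutyl ring, and it is joined to C8. C8 carries a methyl group and is doubly bonded to O1. So Si5 and O1 are linked through C3 and C8, and the silyl group has to travel from one end of that chain to the other. On the right side Si5 is bonded to O1, and O1 is singly bonded to C8. C3 keeps its hydrogen and the cyclobutyl ring, and C8 keeps its methyl group. The drawing asks for more than the two named bonds: C3-C8 rises to a double bond, and C8-O1 drops to a single bond. The methyl groups and the hydrogen on Si5 stand on both sides alike.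

Before any number is believed, its terms must be plain: barriers are counted from the minimum at the reactant end of the path; unless something else is named they are given in electronic energy, in the gas phase, at B3LYP-D3(BJ)/def2-SVP. The same care goes to the bonds: the bond orders are of Wiberg's kind, in the IAO basis.

Take Si5 with its two partners, C3 and O1. How long are Si5-O1 and Si5-C3 near the start of the stretch? 3% into the stretch of the path in which the bonds change, the electronic energy at B3LYP-D3(BJ)/def2-SVP in the gas phase stands at 10.6 kcal/mol above the minimum at the reactant end of the path; Si5-O1 is 2.50 Å long (bond order 0.08), Si5-C3 is 1.98 Å long (0.79). Si5 remains the atom to watch. Where on the way does the transition state lie? The transition state lies at 56% of the stretch of the path in which the bonds change. How high is it? The calculation gives a barrier of 30.2 kcal/mol in electronic energy above the minimum at the reactant end of the path at B3LYP-D3(BJ)/def2-SVP in the gas phase. Beside it stands a barrier of 26.7 kcal/mol in electronic energy above the minimum at the reactant end of the path at ωB97M-V/def2-TZVP//B3LYP-D3(BJ)/def2-SVP in the gas phase. How far have the bond changes come at that saddle point? Judged by how far the bond changes have come at the transition state, 55% on average (under 40% early, over 60% late), the transition state is central; the per cent of the stretch says where it lies on the way, which is another measure. The path runs in one stage.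

And what of Si5-O1 and Si5-C3 at the close of the stretch? 100% into the stretch of the path in which the bonds change, the electronic energy at B3LYP-D3(BJ)/def2-SVP in the gas phase stands at 12.3 kcal/mol above the minimum at the reactant end of the path; Si5-O1 is 1.74 Å long (bond order 0.72), Si5-C3 is 2.78 Å long (0.03). At 100% of that stretch the path is not yet at its end: the energy there lies 22.0 kcal/mol above the minimum at the product end of the path. The step has a -9.7 kcal/mol reaction energy in electronic energy between the minima at the two ends of the path at B3LYP-D3(BJ)/def2-SVP in the gas phase.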